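`C[C@@H:4]1[C:6](=O)[CH:1]=[C:3]1c1cccnc1>>C/[CH:4]=[C:3](\c1cccnc1)[CH:1]=[C:6]=O`

`CO[C:3]1=[CH:1][C:6](=O)[C@H:4]1C>>CO/[C:3]([CH:1]=[C:6]=O)=[CH:4]\C`

The pair shown is made of two reactions of a single class: from left to right as drawn, an electrocyclic ring opening of a cyclobutenone to a vinylketene each time.

The single change between the two structures: C3 bears a 3-pyridyl group in the 3-pyridyl member and a methoxy group in the methoxy member. On the left-hand side of each reaction stands a cyclobutenone, a four-membered ring of C1, C3, C4 and C6, with C6 as the carbonyl carbon and a double bond between C1 and C3. On the right-hand side of each stands an open-chain vinylketene, with C6 as the ketene carbon at one end of the chain C6, C1, C3, C4.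

The bond changes are the same in both members. C6-C4 breaks, and the ring is gone with it. C6-C1 rises to a double bond. C3-C4 rises to a double bond. C1-C3 drops to a single bond.

The changed group stands directly on C3 on both sides, so it sits on an atom whose bonds change. C1 and C4 are the neighbours of C3, and C6 lies one atom further off. In the 3-pyridyl member a ring carbon is attached to C3, with the ring nitrogen further out. In the methoxy member the oxygen is attached to C3.

One definition serves both members: right-hand side less left-hand side, taken between the reactant and the product, each at its lowest located minimum; neither the kind of energy nor the medium changes: each number is an electronic reaction energy in the gas phase; the structures of reactants and products were optimised once, at B3LYP-D3(BJ)/def2-SVP, and both levels use them; lower means further towards the negative; at 1.0 kcal/mol or less apart, two reaction energies are too close to call.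

Taken at B3LYP-D3(BJ)/def2-SVP, the reaction energy is 0.2 kcal/mol in the 3-pyridyl member's case and 5.1 kcal/mol in the methoxy member's, so that the 3-pyridyl member lies 4.9 kcal/mol lower.

The reaction energies at B3LYP-D3(BJ)/def2-TZVP are -1.9 kcal/mol (the 3-pyridyl member) and 3.3 kcal/mol (the methoxy member): the 3-pyridyl member is lower in reaction energy by 5.2 kcal/mol.

The difference, the methoxy member's reaction energy less the 3-pyridyl member's, is what a formal exchange would cost or give: the methoxy member's reaction forwards together with the 3-pyridyl member's backwards.

Putting B3LYP-D3(BJ)/def2-TZVP in place of B3LYP-D3(BJ)/def2-SVP shifts the 3-pyridyl member's reaction energy by -2.1 kcal/mol and the methoxy member's by -1.8 kcal/mol; the difference between the two changes by 0.3 kcal/mol, from +4.9 kcal/mol to +5.2 kcal/mol.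

The count for this class covers 350 pairs built from 307 reactions: a pair's difference changes by a median of 0.7 kcal/mol, against 1.9 kcal/mol for a reaction energy alone, both as sizes; in eight pairs out of ten the change is 1.4 kcal/mol or less; of 259 pairs with a lower member at B3LYP-D3(BJ)/def2-SVP, that member is still the lower at B3LYP-D3(BJ)/def2-TZVP in 220, the other one in none, and the call is too close in 39; this pair is part of that count.

If a further pair from the class is to be judged, no correction is applied: the difference at B3LYP-D3(BJ)/def2-SVP is taken over at B3LYP-D3(BJ)/def2-TZVP, and eight times out of ten that misses by 1.4 kcal/mol or less; in 220 of the 259 ranked pairs the lower member stays the same; for a single reaction energy the median shift is 1.9 kcal/mol, two times the difference's 0.7 kcal/mol or more; what is measured is the change of level, not the error of either level.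

This pair's own difference changes by 0.3 kcal/mol between the two settings, within the rule's 1.4 kcal/mol; and the 3-pyridyl member keeps the lower reaction energy from B3LYP-D3(BJ)/def2-SVP to B3LYP-D3(BJ)/def2-TZVP.

How often such an estimate holds was counted on some computed cases of the class; for further cases it may hold less often.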